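Two bonds have to be made in `O=C[C:7]([CH:2]=[CH2:5])=[CH2:6].Fc1ccc([CH:1]=[O:3])cc1>>O=C[C:7]1=[CH:2][CH2:5][O:3][C@@H:1](c2ccc(F)cc2)[CH2:6]1`: C6-C1 and C5-O3. C1-O3 drops to a single bond, as do C6-C7 and C2-C5, and C7-C2 rises to a double bond. Nothing has to be broken outright: C1 and O3 stay joined, the fluorophenyl group stays on C1, the formyl group stays on C7, and the product carries a six-membered ring made of C1, O3, C5, C2, C7 and C6. The step drawn here, read from left to right, is a hetero-Diels-Alder reaction of a diene with a heterodienophile. The transition state is exo, and its reacting atoms form a ring of six.

As a synthetic chemist I want to know the barrier of this step, yet one saddle point can be quoted in several ways. How high is it? Counted from where? How far does the number move with the method, and with the solvent?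

Unless something else is named, an energy here is an electronic energy at ωB97M-V/def2-TZVP on geometries from B3LYP-D3(BJ)/def2-SVP in the gas phase and a barrier is counted from the separated molecules. For this step the calculation gives a 26.5 kcal/mol barrier in electronic energy above the separated molecules at ωB97M-V/def2-TZVP//B3LYP-D3(BJ)/def2-SVP in the gas phase. Does the count have a second starting point? The climb then comes out as a 29.2 kcal/mol barrier in electronic energy above the complex of the two partners at ωB97M-V/def2-TZVP//B3LYP-D3(BJ)/def2-SVP in the gas phase. How far apart do the two zeros lie? Counted from the complex of the two partners the barrier in electronic energy at B3LYP-D3(BJ)/def2-SVP in the gas phase is 3.8 kcal/mol higher than counted from the separated molecules. One caution: in a basis of this size each partner borrows the other's basis functions once the two are close, which lowers the complex and the transition state by a few kcal/mol against the separated molecules (basis-set superposition).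

Now leave the structures alone and change only the method. What does each method make of the same saddle point? One set of structures, the saddle point and the minima on both sides as optimised at B3LYP-D3(BJ)/def2-SVP, gives a barrier in electronic energy above the separated molecules in the gas phase of 21.2 kcal/mol at B3LYP-D3(BJ)/def2-SVP, 26.0 kcal/mol at M06-2X/def2-TZVP, 21.1 kcal/mol at PBE0-D3(BJ)/def2-TZVP, 24.9 kcal/mol at ωB97X-D/def2-SVP and 26.5 kcal/mol at ωB97M-V/def2-TZVP. Set each one against the method that produced the geometries. From B3LYP-D3(BJ)/def2-SVP to M06-2X/def2-TZVP//B3LYP-D3(BJ)/def2-SVP the barrier, counted from the separated molecules, rises by 4.8 kcal/mol; both barriers are in electronic energy in the gas phase. Next, from B3LYP-D3(BJ)/def2-SVP to PBE0-D3(BJ)/def2-TZVP//B3LYP-D3(BJ)/def2-SVP the barrier, counted from the separated molecules, moves by 0.1 kcal/mol: the two values count as about the same; both barriers are in electronic energy in the gas phase. Then, from B3LYP-D3(BJ)/def2-SVP to ωB97X-D/def2-SVP//B3LYP-D3(BJ)/def2-SVP the barrier, counted from the separated molecules, rises by 3.7 kcal/mol; both barriers are in electronic energy in the gas phase.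

Last comes the medium: what does a continuum solvent do to the barrier? Going from the gas phase to a conductor-like polarizable continuum model of acetonitrile at B3LYP-D3(BJ)/def2-SVP, in electronic energy, raises the barrier, counted from the separated molecules, by 1.2 kcal/mol. With the other model of that solvent, going from the gas phase to the SMD (solvation model based on density) continuum model of acetonitrile at B3LYP-D3(BJ)/def2-SVP, in electronic energy, moves the barrier, counted from the separated molecules, by 0.4 kcal/mol: the two values count as about the same. For the second solvent, going from the gas phase to a conductor-like polarizable continuum model of toluene at B3LYP-D3(BJ)/def2-SVP, in electronic energy, moves the barrier, counted from the separated molecules, by 0.5 kcal/mol: the two values count as about the same. With its other model, going from the gas phase to the SMD (solvation model based on density) continuum model of toluene at B3LYP-D3(BJ)/def2-SVP, in electronic energy, moves the barrier, counted from the separated molecules, by 0.4 kcal/mol: the two values count as about the same.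

Where does the step lead? The step shows a reaction energy of -21.8 kcal/mol in electronic energy between the minima at the two ends of the path at B3LYP-D3(BJ)/def2-SVP in the gas phase. It also shows a reaction energy of -24.8 kcal/mol in electronic energy between the minima at the two ends of the path at ωB97M-V/def2-TZVP//B3LYP-D3(BJ)/def2-SVP in the gas phase.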